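When `CCN=[N+]=[N-]` adds across the triple bond of `CC#Cc1ccccn1`, which end of the azide goes to which alkyne carbon over the lower barrier?

The answer starts from the labelled atoms. In `CC[N:7]=[N+:4]=[N-:2]` the ethyl group stands on N7, N4 is the central nitrogen and N2 is the terminal one. In `C[C:1]#[C:6]c1ccccn1` the methyl group stands on C1, and C6 carries the pyridine ring, joined through the ring carbon next to the ring nitrogen. The azide has two ends and the alkyne has two carbons, so two pairings exist.

Path 1 is drawn as `CC[N:7]=[N+:4]=[N-:2].C[C:1]#[C:6]c1ccccn1>>CC[n:7]1[n:4][n:2][c:6](-c2ccccn2)[c:1]1C`. N7-C1 forms and N2-C6 forms, so a ring of five atoms closes with the ethyl-bearing nitrogen bonded to the methyl-bearing carbon. The pyridine ring then stands on C6, the ring neighbour of N2.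

Path 2 is drawn as `CC[N:7]=[N+:4]=[N-:2].C[C:1]#[C:6]c1ccccn1>>CC[n:7]1[n:4][n:2][c:1](C)[c:6]1-c1ccccn1`. N7-C6 forms and N2-C1 forms. The same five atoms make up the ring, but now the ethyl-bearing nitrogen is bonded to the carbon that carries the pyridine ring, and the methyl group stands on C1, the ring neighbour of N2. In both products N4 stands between N7 and N2 and makes no new bond. Two bonds form on each path, and the two products are isomers, with C1 and C6 trading places around the ring.

Three questions are open. How far have the new bonds come at each transition state? How high is each barrier? In what do the two transition states differ?

Start with the new bonds. Throughout, by bond order is meant the Wiberg bond order in the IAO basis, at B3LYP-D3(BJ)/def2-SVP. At the transition state of path 1 the reacting atoms form a ring of five atoms. Here N7-C1 has covered 20% of the way to its product bond order at the transition state of path 1, and N2-C6 has covered 20% of the way to its product bond order. Path 2 builds its own pair of bonds from the same atoms. N7-C6 has covered 21% of the way to its product bond order at the transition state of path 2, and N2-C1 has covered 22% of the way to its product bond order.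

The height of each transition state comes next. The level is ωB97M-V/def2-TZVP//B3LYP-D3(BJ)/def2-SVP in the gas phase and the energies are given in electronic energy, unless something else is named; a barrier is counted from the separated molecules. In the calculation, going from path 1 to path 2 lowers the barrier in electronic energy above the separated molecules at ωB97M-V/def2-TZVP//B3LYP-D3(BJ)/def2-SVP in the gas phase by 2.1 kcal/mol, from 20.5 kcal/mol to 18.4 kcal/mol. For the question as posed, path 2 is favoured over path 1, of the paths computed. Path 2 is the pairing of N7 with C6 and N2 with C1.

Now the two transition states, one question at a time. Does one new bond run ahead of its partner on either path? At the transition state of path 1, N2-C6 and N7-C1 are about equally far along, and N2-C1 and N7-C6 are about equally far along at the transition state of path 2. Where do the transition states lie between the starting molecules and the products? The transition state is early in both paths. Do the paths differ in overall progress or in synchronicity? The two paths are about the same in the mean share of their change in bond order that the two forming bonds have made and the synchronicity, all at the transition state.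

What remains is the difference between the two isomeric products. The reaction energy in electronic energy between the separate, relaxed molecules of the two sides at ωB97M-V/def2-TZVP//B3LYP-D3(BJ)/def2-SVP in the gas phase on path 1, -79.3 kcal/mol, is lower than that on path 2, -76.8 kcal/mol.

How far does the gap hang on the method? The barrier in electronic energy above the separated molecules at B3LYP-D3(BJ)/def2-SVP in the gas phase on path 2, 12.1 kcal/mol, is lower than that on path 1, 14.9 kcal/mol.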